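`C[N+:5](=[CH2:7])[N-:4]C(=O)C(F)(F)F.O=C[CH:1]=[CH2:8]`

Note to self, so I stop writing "the barrier" as if there were only one.

Start with the groups. N4 carries a trifluoroacetyl group and the negative formal charge. N5, right next to it, carries a methyl group and the positive formal charge, and C7 is a methylene end on N5. In the other molecule, C1 carries the formyl group and C8 is a methylene end. The step as drawn: `C[N+:5](=[CH2:7])[N-:4]C(=O)C(F)(F)F.O=C[CH:1]=[CH2:8]>>C[N:5]1[CH2:7][CH2:8][C@H:1](C=O)[N:4]1C(=O)C(F)(F)F`. The step drawn here, read from left to right, is a 1,3-dipolar cycloaddition of an azomethine imine to an alkene. Two bonds form, C7-C8 and N4-C1. C7-N5 drops to a single bond, and so does C8-C1. The saddle point I am looking at is exo, with the formyl group s-cis to the reacting C8-C1 double bond.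

How high is it? And when I quote a height, which kind of energy do I mean, and where does the count start?

First the convention: unless something else is named, an energy here is an electronic energy at ωB97M-V/def2-TZVP on geometries from B3LYP-D3(BJ)/def2-SVP in the gas phase and a barrier is counted from the separated molecules. The calculation gives this saddle point an 8.6 kcal/mol barrier in electronic energy above the separated molecules at ωB97M-V/def2-TZVP//B3LYP-D3(BJ)/def2-SVP in the gas phase.

Now go through the kinds of energy, one at a time. With vibrations at zero point included, the same saddle point has a 10.3 kcal/mol barrier in electronic energy with zero-point energy above the separated molecules at ωB97M-V/def2-TZVP//B3LYP-D3(BJ)/def2-SVP in the gas phase. The enthalpy of activation is the heat content of the transition state minus that of the starting molecules, with thermal motion and the pressure-volume term included. Here the step has a 9.6 kcal/mol barrier in enthalpy above the separated molecules at ωB97M-V/def2-TZVP//B3LYP-D3(BJ)/def2-SVP in the gas phase. Next comes free energy, where the harmonic treatment yields a 23.9 kcal/mol barrier in free energy (harmonic, 1 atm) above the separated molecules at ωB97M-V/def2-TZVP//B3LYP-D3(BJ)/def2-SVP in the gas phase. The treatment of low modes after Grimme yields a 24.0 kcal/mol barrier in free energy (low modes after Grimme, 1 atm) above the separated molecules at ωB97M-V/def2-TZVP//B3LYP-D3(BJ)/def2-SVP in the gas phase. Switching the standard state, the harmonic treatment comes out as a 22.0 kcal/mol barrier in free energy (harmonic, 1 M) above the separated molecules at ωB97M-V/def2-TZVP//B3LYP-D3(BJ)/def2-SVP in the gas phase. The Grimme treatment on that standard state comes out as a 22.1 kcal/mol barrier in free energy (low modes after Grimme, 1 M) above the separated molecules at ωB97M-V/def2-TZVP//B3LYP-D3(BJ)/def2-SVP in the gas phase.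

All of that starts from the separated molecules. The two partners also form a complex at the reactant end of the path, and that minimum is a starting point of its own. That zero brings an 11.3 kcal/mol barrier in electronic energy above the complex of the two partners at ωB97M-V/def2-TZVP//B3LYP-D3(BJ)/def2-SVP in the gas phase. Its free-energy counterpart on the molar standard state is a 14.3 kcal/mol barrier in free energy (harmonic, 1 M) above the complex of the two partners at ωB97M-V/def2-TZVP//B3LYP-D3(BJ)/def2-SVP in the gas phase.

How far apart do the two zeros lie? Counted from the complex of the two partners the barrier in electronic energy at B3LYP-D3(BJ)/def2-SVP in the gas phase is 5.9 kcal/mol higher than counted from the separated molecules. The depth of the complex is no sharp number here: in a double-zeta basis close partners borrow each other's basis functions, and that lowers both the complex and the transition state by a few kcal/mol against the separated molecules.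

Where does the step lead? To the product `CN1CC[C@H](C=O)N1C(=O)C(F)(F)F`. The step has a reaction energy of -31.9 kcal/mol in electronic energy between the minima at the two ends of the path at B3LYP-D3(BJ)/def2-SVP in the gas phase. It also has a reaction energy of -36.4 kcal/mol in electronic energy between the minima at the two ends of the path at ωB97M-V/def2-TZVP//B3LYP-D3(BJ)/def2-SVP in the gas phase.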